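`COC(=O)[N:8]=[N+:5]=[N-:9].Clc1ccc([C:2]#[CH:4])cc1`

On seeing the structures, the forecaster thought of the ester group on the azide nitrogen N8. The step as drawn is `COC(=O)[N:8]=[N+:5]=[N-:9].Clc1ccc([C:2]#[CH:4])cc1>>COC(=O)[n:8]1[n:5][n:9][c:2](-c2ccc(Cl)cc2)[cH:4]1`. The step drawn here, read from left to right, is a 1,3-dipolar cycloaddition of an azide to an alkyne. Here partner A is `COC(=O)[N:8]=[N+:5]=[N-:9]`, which bears N5, N8 and N9, and partner B is `[CH:4]#[C:2]c1ccc(Cl)cc1`, which bears C2 and C4. Two bonds form, N8-C4 and N9-C2. The product ring has five atoms, with the ester group on one nitrogen and the chlorophenyl group on a carbon.

How high would the barrier be? The forecaster reasoned that the ester group would draw electron density away from the azide. That electron-poor dipole should then face a lower barrier than an alkyl azide would. The forecaster judged the alkyne to be unactivated. It also argued that a bimolecular step would pay an entropic cost, and that the free-energy barrier should stand well above the purely electronic one.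

How would the two new bonds compare? The forecaster expected N8-C4 to be the more advanced. It reasoned that the terminal carbon C4 would be the easier one to approach, and that C4 would bear the greater negative character. N9-C2 was expected to trail. That bond would have to form past the aryl ring, onto a carbon that would rather hold positive charge.

What would the transition state look like? The forecaster pictured both distances as still distant from their final bond lengths. It pictured the alkyne and the azide as only partly bent, and it concluded that the transition state should sit centrally between reactants and product.

So to the height of the climb. Unless something else is named, barriers are counted from the separated molecules and given in free energy (low modes after Grimme, 1 M), in the gas phase, at ωB97M-V/def2-TZVP//B3LYP-D3(BJ)/def2-SVP. The bare electronic figure comes first, with a 15.8 kcal/mol barrier above the separated molecules, in electronic energy at B3LYP-D3(BJ)/def2-SVP in the gas phase. The free-energy treatment then arrives at a 33.5 kcal/mol barrier above the separated molecules, in free energy (low modes after Grimme, 1 M) at ωB97M-V/def2-TZVP//B3LYP-D3(BJ)/def2-SVP in the gas phase. The blind forecast of 28.0 kcal/mol for the barrier in free energy (low modes after Grimme, 1 M) above the separated molecules at ωB97M-V/def2-TZVP//B3LYP-D3(BJ)/def2-SVP in the gas phase was 5.5 kcal/mol too low. On the far side of the saddle point, the step ends with a reaction energy of -51.3 kcal/mol between the separate, relaxed molecules of the two sides, in free energy (low modes after Grimme, 1 M) at ωB97M-V/def2-TZVP//B3LYP-D3(BJ)/def2-SVP in the gas phase.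

Where do the two new bonds stand at the saddle point? The optimised structure has an N8-C4 distance of 2.16 Å at the transition state. The forecast of 2.12 Å for N8-C4 was 0.04 Å too short, which counts as a hit. The second contact is an N9-C2 distance of 2.25 Å. The forecast of 2.30 Å for N9-C2 was 0.05 Å too long, which counts as a hit. For scale, the path closes with an N8-C4 distance of 1.37 Å at the product end of the path and an N9-C2 distance of 1.38 Å.

What does reaching that geometry cost each partner? The electronic distortion energy of partner A at B3LYP-D3(BJ)/def2-SVP in the gas phase, 20.4 kcal/mol, is larger than that of partner B, 8.4 kcal/mol. Set against this cost is an electronic interaction energy of -13.1 kcal/mol between the two distorted partners at the transition state at B3LYP-D3(BJ)/def2-SVP in the gas phase.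

Which pair of orbitals stands closer in energy? The frontier levels of the azide are the HOMO of partner A at -8.2 eV at B3LYP-D3(BJ)/def2-SVP and the LUMO of partner A at -1.5 eV at B3LYP-D3(BJ)/def2-SVP. Those of the alkyne are the HOMO of partner B at -6.5 eV at B3LYP-D3(BJ)/def2-SVP and the LUMO of partner B at -1.3 eV at B3LYP-D3(BJ)/def2-SVP. The gap from the HOMO of partner A to the LUMO of partner B at B3LYP-D3(BJ)/def2-SVP, 6.8 eV, is larger than the gap from the HOMO of partner B to the LUMO of partner A at B3LYP-D3(BJ)/def2-SVP, 5.0 eV.

The remaining question concerns the look of the saddle point. By bond order is meant the Wiberg bond order in the IAO basis, by charge the IAO charge, at B3LYP-D3(BJ)/def2-SVP. Electron density has shifted a little between the partners: partner A has taken up 0.05 e of charge at the transition state, and partner B has given up 0.05 e of charge at the transition state. The path runs in one stage. The forming bonds appear as N8-C4 with a bond order of 0.27 at the transition state and N9-C2 with a bond order of 0.27. Inside the partners, the calculation has N5-N9 with a bond order of 2.18 and C4-C2 with a bond order of 2.48. The two forming bonds have made 22% of their change in bond order on average. The blind forecast that the transition state would be central does not hold: the saddle point is early.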